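`C[SiH:7](C)[CH2:9][C:6](C(=O)C(F)(F)F)=[O:8]`

Si7-O8 has to be made and Si7-C9 has to be broken in the reaction `C[SiH:7](C)[CH2:9][C:6](C(=O)C(F)(F)F)=[O:8]>>C[SiH:7](C)[O:8][C:6](C(=O)C(F)(F)F)=[CH2:9]`. The step drawn here, read from left to right, is a 1,3-shift of a silyl group from carbon to oxygen.

The drawing fixes which atoms are bonded at the two ends of the step, and it gives no distance or energy for any point in between, so the account here begins with the connectivity. The reactant, `C[SiH:7](C)[CH2:9][C:6](=[O:8])C(=O)C(F)(F)F`, is a diketone with silicon attached to the carbon next to one of its carbonyl groups. In this structure Si7 is bonded to C9, a methylene carbon, and C9 is bonded to C6, the carbonyl carbon that holds O8 by a double bond. O8 has C6 as its single neighbour here. The product, `[CH2:9]=[C:6]([O:8][SiH:7](C)C)C(=O)C(F)(F)F`, is a silyl enol ether and an isomer of the reactant, with the same atoms in a new arrangement. In this structure O8 stands between Si7 and C6, and C9 is a terminal methylene carbon joined to C6 by a double bond.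

Read across the arrow, Si7-O8 forms and Si7-C9 breaks. In the drawn structures C9-C6 rises to a double bond, and C6-O8 drops to a single bond. C6 keeps its three neighbours throughout: C9, O8 and a carbonyl carbon that carries no label.

The groups around these atoms are easily counted. Si7 bears two methyl groups and one hydrogen, and all three stay on silicon on each side of the arrow. C9 bears two hydrogens in the reactant and in the product. The unlabelled carbonyl carbon attached to C6 carries the trifluoromethyl group, and this carbonyl group is drawn alike in the two structures. The reacting atoms therefore form a chain of silicon, carbon, carbon and oxygen, with the trifluoroacetyl unit as the substituent on C6.

A bond's progress is the share made of its change in Wiberg bond order from end to end of the path; the energies, electronic, in the gas phase, at B3LYP-D3(BJ)/def2-SVP, count from the minimum at the reactant end of the path. 36.6 kcal/mol is the barrier, -12.6 kcal/mol the reaction energy. At the saddle point Si7-O8 measures 2.04 Å (bond order 0.37) and Si7-C9 measures 2.31 Å (bond order 0.35). 53%: so far, on the mean, the two forming and breaking bonds have come at the saddle point; over 171 steps of the class, computed alike, the median is 54%, and the middle eight tenths run from 52% to 55%: this step lies at the lower edge of that span, within a point of its end. Halved at the median of their reaction energies, -7.8 kcal/mol, these steps show a median of 53% at the saddle points of the more downhill half and of 55% in the other half: in this class the bonds have come less far at the saddle points of the more downhill steps; this step is of the more downhill half. Taken class by class, 167 classes computed alike: the classes' saddle points lie at a median of 26% in the third with the most downhill median reaction energies (-107.9 kcal/mol to -35.0 kcal/mol), 39% in the middle third, 51% in the third at the uphill end (-7.8 kcal/mol to +38.4 kcal/mol); this step's class, at -7.8 kcal/mol, belongs to the last third; for related steps textbooks know this direction, the more downhill the earlier the saddle point, as the Hammond postulate. Eight of ten or more of the steps of this step's class keep within 2 points of its median; allow for as much on a next step of the class; less far the more downhill that next step is.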